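In `COC[C:8](C(C)C)=[O+:1][BH3-:7]>>COC[C@@H:8](C(C)C)[O:1][BH2:7]`, H7-C8 has to be made and B7-H7 has to be broken. As drawn, from left to right, this step is a hydride shift from boron to carbon in the Lewis adduct of a borane and a carbonyl compound.

The reactant is written with formal charges: a plus on O1 and a minus on B7. B7 is bonded to O1 and to three hydrogens, and H7 is one of those three; the other two stay on boron in the product. O1 is bonded to B7 and, by a double bond, to C8. C8 is the carbonyl carbon, with three neighbours: O1, an isopropyl group and a methoxymethyl group. The methoxymethyl group holds a second oxygen, an ether oxygen two bonds from C8, and no bond of that oxygen changes. Neither molecule has a ring as drawn.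

B7 and C8 are both bonded to O1 and are not bonded to each other, so H7 starts on one neighbour of O1 and ends on the other. In the same step, C8-O1 drops to a single bond.

The product carries no formal charges. C8 now bears the former H7, O1, the isopropyl group and the methoxymethyl group, four different groups, and it is drawn as a stereocentre with one defined configuration. O1 links C8 to B7, and B7 bears two hydrogens.

Both barriers are electronic energies in the gas phase, counted from the reactant at its lowest located minimum, on geometries from B3LYP-D3(BJ)/def2-SVP. This step's barrier reads 17.2 kcal/mol at B3LYP-D3(BJ)/def2-SVP and 15.8 kcal/mol at B3LYP-D3(BJ)/def2-TZVP, a move by -1.4 kcal/mol. The 120 steps of its class computed alike show -0.8 kcal/mol in the median for that change, eight of ten between -1.4 kcal/mol and -0.3 kcal/mol: this step lies at the lower edge of that span. What to allow for on a next step of this class computed alike: 0.6 kcal/mol around the barrier at B3LYP-D3(BJ)/def2-SVP with the class's median added, as in eight of ten or more of these steps. For this step too the sum came within the allowance: 16.4 kcal/mol, 0.6 kcal/mol from its barrier at B3LYP-D3(BJ)/def2-TZVP; taken as it is, the barrier at B3LYP-D3(BJ)/def2-SVP misses that at B3LYP-D3(BJ)/def2-TZVP by 1.4 kcal/mol; this step is one of the 120 steps counted.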